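`C[S@:2]([CH2:7][C:8](C=O)=[CH2:9])=[O:4]>>C[S:2][O:4][CH2:9][C:8](C=O)=[CH2:7]`

`C[S@:2]([CH2:7][C:8](c1cccc(Cl)c1)=[CH2:9])=[O:4]>>C[S:2][O:4][CH2:9][C:8](c1cccc(Cl)c1)=[CH2:7]`

Taken from left to right as drawn, each of the two reactions is a [2,3]-sigmatropic rearrangement of an allylic sulfoxide or selenoxide (the Mislow-Evans type).

The single change between the two structures is the group on C8: a formyl group in the formyl member, a 3-chlorophenyl ring in the 3-chlorophenyl member. On the left-hand side of each reaction stands the allylic sulfoxide, in which S2 carries a methyl group, a double bond to O4 and a single bond to C7, while C7 is joined to C8 and C8 is double-bonded to the terminal methylene carbon C9. On the right-hand side stands an open chain made up of the methyl group, S2, O4, C9 and C8, with C7 as the terminal methylene carbon on C8. For both members the same bonds change. The right-hand side has a new bond, C9-O4, and C7-S2 is lost. S2-O4 drops to a single bond, C9-C8 drops to a single bond, and C8-C7 rises to a double bond. The varied group is attached to C8 on each side, an atom whose bonds change. C8 is the neighbour of C7 and of C9, the carbons at which the lost bond and the new bond end. On the left-hand side S2 stands two bonds from C8; on the right-hand side O4 does.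

The same structures, those optimised at B3LYP-D3(BJ)/def2-SVP, are used at both levels; the reaction energies compared are electronic ones, for the gas phase; reaction energies are ranked with their signs, the more negative being the lower, and not ranked at 1.0 kcal/mol or less apart; for both members the reaction energy is taken between the reactant and the product, each at its lowest located minimum, right-hand side less left-hand side. Taken at M06-2X/def2-TZVP, the reaction energy is 1.6 kcal/mol in the formyl member's case and -1.7 kcal/mol in the 3-chlorophenyl member's; the difference comes to 3.3 kcal/mol, and the lower value belongs to the 3-chlorophenyl member. For the reaction energy at ωB97M-V/def2-TZVP the calculation returns 3.5 kcal/mol for the formyl member and 0.5 kcal/mol for the 3-chlorophenyl member; the 3-chlorophenyl member's reaction energy is the lower of the two, by 3.0 kcal/mol. On paper, the 3-chlorophenyl member's reaction forwards and the formyl member's backwards add up to an exchange, whose energy is the 3-chlorophenyl member's reaction energy less the formyl member's. On going from M06-2X/def2-TZVP to ωB97M-V/def2-TZVP the reaction energy of the formyl member shifts by +1.9 kcal/mol, the one of the 3-chlorophenyl member by +2.2 kcal/mol: the difference goes from -3.3 kcal/mol to -3.0 kcal/mol, a change of 0.3 kcal/mol. From 130 reactions of this class 155 pairs were formed and counted: a pair's difference changes by a median of 0.3 kcal/mol, against 1.7 kcal/mol for a reaction energy alone, both as sizes; in eight pairs out of ten the change is 0.5 kcal/mol or less; 96 pairs can be ranked at M06-2X/def2-TZVP, and at ωB97M-V/def2-TZVP the ranking is unchanged in 83, reversed in none and lost, as too close, in 13; this pair was itself counted for the class. If a further pair from the class is to be judged, take the difference at ωB97M-V/def2-TZVP to be its value at M06-2X/def2-TZVP: within 0.5 kcal/mol of that value eight times out of ten; the lower member stays the lower in 83 of 96 pairs that can be ranked; a difference changes by 0.3 kcal/mol in the median, a reaction energy on its own shifts by 1.7 kcal/mol: at least twice as much; the accuracy of either level is not what these counts test. In this pair the difference changes by 0.3 kcal/mol, within the rule's 0.5 kcal/mol; the 3-chlorophenyl member stays the lower member, at M06-2X/def2-TZVP and at ωB97M-V/def2-TZVP.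

How often such an estimate holds was counted on some computed cases of the class; for further cases it may hold less often.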